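`Fc1c(F)c(F)c([C:7]#[N+:3][S-:9])c(F)c1F.C[C:5]#[C:6]Br`

I have two bonds to make: C7-C5 and S9-C6. I write the reaction down as drawn: `Fc1c(F)c(F)c([C:7]#[N+:3][S-:9])c(F)c1F.C[C:5]#[C:6]Br>>C[c:5]1[c:7](-c2c(F)c(F)c(F)c(F)c2F)[n:3][s:9][c:6]1Br`. Neither new bond exists on the left. C7 and C5 sit in separate molecules. S9 and C6 do too. C7-C5 joins carbon to carbon, and S9-C6 joins sulfur to carbon.

I read the partners one at a time. In the first, C7 carries the pentafluorophenyl group and a triple bond to N3. N3 carries S9. N3 has a formal plus charge, S9 a formal minus charge. In the second, C5 carries the methyl group, C6 carries the bromine, and C5-C6 is a triple bond.

The right side holds a five-membered ring. I read it round: S9, N3, C7, C5, C6, and back to S9. Each substituent stays where it was: the pentafluorophenyl group on C7, the methyl group on C5, the bromine on C6. C7-N3 and C5-C6 are triple bonds on the left and ring bonds on the right. No atom leaves.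

The step drawn here, read from left to right, is a 1,3-dipolar cycloaddition of a nitrile sulfide to an alkyne.

Two things stay open for me: where the transition state lies on the path, and what barrier it carries. I settle the terms now, and I take the questions one at a time. Energies are given in electronic energy at B3LYP-D3(BJ)/def2-SVP in the gas phase, unless something else is named, and a barrier is counted from the complex of the two partners. By bond order is meant the Wiberg bond order in the IAO basis, by charge the IAO charge.

Where does the transition state lie? The transition state comes at 23% of the stretch of the path in which the bonds change. I look at C7-C5 and S9-C6 there. In the calculation, 23% into the stretch of the path in which the bonds change, the electronic energy at B3LYP-D3(BJ)/def2-SVP in the gas phase stands at 18.7 kcal/mol above the complex of the two partners; C7-C5 is 2.41 Å long (bond order 0.19), S9-C6 is 2.67 Å long (0.23).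

How high is the barrier? The calculation finds an 18.7 kcal/mol barrier in electronic energy above the complex of the two partners at B3LYP-D3(BJ)/def2-SVP in the gas phase. Right beside it stands a 19.8 kcal/mol barrier in electronic energy above the complex of the two partners at ωB97M-V/def2-TZVP//B3LYP-D3(BJ)/def2-SVP in the gas phase.

How far have the bond changes come at the transition state? Judged by how far the bond changes have come, the transition state is early. The path runs in one stage.

Where do C7-C5 and S9-C6 stand at the close of the stretch in which they change? On the computed path, 100% into the stretch of the path in which the bonds change, the electronic energy at B3LYP-D3(BJ)/def2-SVP in the gas phase stands at 57.9 kcal/mol below the complex of the two partners; C7-C5 is 1.49 Å long (bond order 1.16), S9-C6 is 1.86 Å long (1.09).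

The point at 100% of that stretch is not the path's end: its energy stands 15.7 kcal/mol above the minimum at the product end of the path. The calculation gives a -73.6 kcal/mol reaction energy in electronic energy between the minima at the two ends of the path at B3LYP-D3(BJ)/def2-SVP in the gas phase. B3LYP-D3(BJ)/def2-SVP puts this step's reaction energy too high: on the same geometries ωB97M-V/def2-TZVP gives -85.2 kcal/mol.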